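The bonds to be made and broken come before anything else, and the drawing names them: `COC(=O)[c:7]1c(=O)o[cH:4][cH:8][cH:5]1.C=CC[CH:9]=[CH2:1]>>C=CC[C@@H:9]1[C@@:7]2(C(=O)OC)C(=O)O[C@H:4]([CH:8]=[CH:5]2)[CH2:1]1`. Two bonds form, C7-C9 and C4-C1, and none breaks outright. C9-C1 drops to a single bond, C7-C5 drops to a single bond, C8-C4 drops to a single bond, and C5-C8 rises to a double bond. As drawn, from left to right, this step is a Diels-Alder reaction of a 2-pyrone with an alkene.

What has to be known before anyone quotes a barrier for this step? Which kind of energy is meant, and from which zero is it counted? How far does the number move when either choice changes? Unless something else is named, an energy here is an electronic energy at ωB97M-V/def2-TZVP on geometries from B3LYP-D3(BJ)/def2-SVP in the gas phase, and a barrier is counted from the separated molecules. On that footing the saddle point stands at a barrier in electronic energy above the separated molecules at ωB97M-V/def2-TZVP//B3LYP-D3(BJ)/def2-SVP in the gas phase that comes to 17.4 kcal/mol.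

Is a bare electronic energy enough? It leaves vibration out of the account. Zero-point energy is the vibrational energy that a molecule keeps even in its lowest state. Counting it, the calculation has a barrier in electronic energy with zero-point energy above the separated molecules at ωB97M-V/def2-TZVP//B3LYP-D3(BJ)/def2-SVP in the gas phase that comes to 18.8 kcal/mol. What do the thermal terms do? The step shows a barrier in enthalpy above the separated molecules at ωB97M-V/def2-TZVP//B3LYP-D3(BJ)/def2-SVP in the gas phase that comes to 18.0 kcal/mol. Free energy is the next kind to test, and here the saddle point stands at a barrier in free energy (harmonic, 1 atm) above the separated molecules at ωB97M-V/def2-TZVP//B3LYP-D3(BJ)/def2-SVP in the gas phase that comes to 33.0 kcal/mol. Do the low modes need separate care? Treating them apart yields a barrier in free energy (low modes after Grimme, 1 atm) above the separated molecules at ωB97M-V/def2-TZVP//B3LYP-D3(BJ)/def2-SVP in the gas phase that comes to 33.0 kcal/mol. And the standard state? A change of it brings a barrier in free energy (harmonic, 1 M) above the separated molecules at ωB97M-V/def2-TZVP//B3LYP-D3(BJ)/def2-SVP in the gas phase that comes to 31.1 kcal/mol, and with the low modes treated apart the step shows a barrier in free energy (low modes after Grimme, 1 M) above the separated molecules at ωB97M-V/def2-TZVP//B3LYP-D3(BJ)/def2-SVP in the gas phase that comes to 31.1 kcal/mol.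

Is the zero itself beyond question? From the complex that the two partners form, the calculation reaches a barrier in electronic energy above the complex of the two partners at ωB97M-V/def2-TZVP//B3LYP-D3(BJ)/def2-SVP in the gas phase that comes to 23.9 kcal/mol. With free energy, the same zero gives a barrier in free energy (harmonic, 1 M) above the complex of the two partners at ωB97M-V/def2-TZVP//B3LYP-D3(BJ)/def2-SVP in the gas phase that comes to 27.6 kcal/mol. How far apart do the two zeros lie? Counted from the complex of the two partners the barrier in electronic energy at B3LYP-D3(BJ)/def2-SVP in the gas phase is 9.0 kcal/mol higher than counted from the separated molecules. Keep basis-set superposition in mind: with a double-zeta basis, partners that sit close use each other's basis functions, so the complex and the saddle point both come out a few kcal/mol too low relative to the separated molecules.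

One question remains: where does the step lead? The step has a reaction energy of -26.7 kcal/mol in electronic energy between the minima at the two ends of the path at ωB97M-V/def2-TZVP//B3LYP-D3(BJ)/def2-SVP in the gas phase. The step shows a reaction energy of -19.6 kcal/mol in electronic energy between the minima at the two ends of the path at B3LYP-D3(BJ)/def2-SVP in the gas phase.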